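The bonds that have to be made and broken are named by their atom labels in `[CH3:1][OH:7].C/[N:4]=[CH:5]/c1ccc(Cl)cc1>>[CH2:1]=[O:7].C[NH:4][CH2:5]c1ccc(Cl)cc1`: H1-C5 forms, H7-N4 forms, H1-C1 breaks and O7-H7 breaks. As drawn, from left to right, this step is an uncatalysed transfer of two hydrogens from an alcohol to an imine.

The alcohol is methanol, `[CH3:1][OH:7]`: C1 carries three hydrogens, H1 among them, and is joined to O7, which carries H7. The imine, `C/[N:4]=[CH:5]/c1ccc(Cl)cc1`, has its double bond between N4 and C5. N4 bears a methyl group and has no hydrogen. C5 bears one hydrogen of its own and a benzene ring, and the ring carbon opposite the point of attachment carries a chlorine. That six-membered ring, the chlorine and the methyl group on N4 hold no labelled atom and stand unchanged on both sides of the arrow. Every species is drawn neutral, with a formal charge on none of its atoms.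

The two hydrogens end on different atoms of the imine: H1 passes from carbon C1 to carbon C5, and H7 passes from oxygen O7 to nitrogen N4. C1 and O7 stay bonded to each other, as do N4 and C5. C1-O7 rises to a double bond in formaldehyde, `[CH2:1]=[O:7]`, where C1 keeps two hydrogens. C5-N4 drops to a single bond in the secondary amine, `C[NH:4][CH2:5]c1ccc(Cl)cc1`, where N4 now bears the former H7 and the methyl group, and C5 bears the former H1, its original hydrogen and the ring.

On geometries from B3LYP-D3(BJ)/def2-SVP throughout: electronic energies in the gas phase, with barriers from the separated molecules. This step's barrier is 31.9 kcal/mol at M06-2X/def2-TZVP and 31.6 kcal/mol at ωB97M-V/def2-TZVP: it moves by -0.3 kcal/mol. Of its class 50 steps are computed alike: for them that move has a median of -0.2 kcal/mol, and eight of ten lie between -0.7 kcal/mol and +0.2 kcal/mol: this step lies inside that span. The class's median move, -0.2 kcal/mol, is small: what counts on a next step of this class computed alike is the allowance: the barrier at M06-2X/def2-TZVP with the median added came within 0.5 kcal/mol of the barrier at ωB97M-V/def2-TZVP in eight of ten or more of these steps. On this step itself 31.9 kcal/mol with the median added gives 31.7 kcal/mol, 0.1 kcal/mol from the 31.6 kcal/mol at ωB97M-V/def2-TZVP: within that allowance; with nothing added the two barriers lie 0.3 kcal/mol apart; this step is one of the 50 steps counted.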